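`FC(F)(F)[C:3]#[N+:5][O-:8].O=[N+]([O-])/[CH:9]=[CH:2]/C(F)(F)F>>O=[N+]([O-])[C@@H:9]1[C:3](C(F)(F)F)=[N:5][O:8][C@H:2]1C(F)(F)F`

`FC(F)(F)[C:3]#[N+:5][O-:8].CC/[CH:2]=[CH:9]/[N+](=O)[O-]>>CC[C@H:2]1[O:8][N:5]=[C:3](C(F)(F)F)[C@@H:9]1[N+](=O)[O-]`

Each of the two reactions drawn here, read from left to right, is a 1,3-dipolar cycloaddition of a nitrile oxide to an alkene.

The single change between the two structures is the group on C2 of the alkene: a trifluoromethyl group in the trifluoromethyl member, an ethyl group in the ethyl member. The rest of the two drawings is common to both. The nitrile oxide is the same molecule in each case, with C3 triply bonded to N5, N5 singly bonded to O8, a formal positive charge on N5, a formal negative charge on O8 and a trifluoromethyl group on C3. The alkene has its double bond between C9 and C2; C9 carries a nitro group and one hydrogen, C2 the varied group and one hydrogen, and these two groups are drawn trans across the double bond. In both members two bonds form, C3-C9 and O8-C2, and no bond breaks. C9-C2 drops to a single bond, and C3-N5, triple in the nitrile oxide, is a double bond in the product. The varied group sits directly on a reacting atom, C2, the alkene carbon that takes up the new bond to O8. Each product is a five-membered ring of C9, C3, N5, O8 and C2, holding three carbons, one nitrogen and one oxygen. Both products are drawn with a defined configuration at C9 and at C2.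

A barrier means, for both members, the height above the separated molecules; all barriers here are electronic energies in the gas phase; no lower barrier is named where the two lie within 1.0 kcal/mol; each structure is the one optimised at B3LYP-D3(BJ)/def2-SVP, whatever the level of its energy. For the trifluoromethyl member the barrier at M06-2X/def2-TZVP is 13.6 kcal/mol, for the ethyl member it is 15.3 kcal/mol: the trifluoromethyl member has the lower barrier, by 1.7 kcal/mol. The barriers at ωB97M-V/def2-TZVP are 10.9 kcal/mol for the trifluoromethyl member and 12.3 kcal/mol for the ethyl member; the gap is 1.4 kcal/mol, and the lower barrier is the trifluoromethyl member's. The trifluoromethyl member's barrier moves by -2.7 kcal/mol from M06-2X/def2-TZVP to ωB97M-V/def2-TZVP, the ethyl member's by -3.0 kcal/mol; the ethyl member's barrier less the trifluoromethyl member's makes a gap of +1.7 kcal/mol before the change and of +1.4 kcal/mol after, a move of 0.3 kcal/mol. Over 865 counted pairs, made of 961 reactions of this class, the median size of a barrier's move is 3.1 kcal/mol, that of a gap's move 0.2 kcal/mol; 0.6 kcal/mol or less is the move of eight gaps in ten; 479 of the pairs have a gap that is called at M06-2X/def2-TZVP: at ωB97M-V/def2-TZVP the order is kept in 462 of these, turned round in none and too close to call in 17; this pair is one of those counted. For a further pair of this class, the estimate of the gap at ωB97M-V/def2-TZVP is the gap at M06-2X/def2-TZVP, to within 0.6 kcal/mol in eight cases of ten; a barrier by itself moves by 3.1 kcal/mol in the median, at least twice as far as a gap (0.2 kcal/mol); these numbers are on the change of level alone, not on how true either level is. Worked on this pair: a move of 0.3 kcal/mol, within the allowance of 0.6 kcal/mol; the order of the two holds, with the trifluoromethyl member the lower at M06-2X/def2-TZVP as at ωB97M-V/def2-TZVP.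

How often such an estimate holds was counted on some computed cases of the class; for further cases it may hold less often.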